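`CC/[N:3]=[C:7](\C)[N:4](C)[C:8](=O)C(C)C`

Let us start with what is drawn on the board. N3 carries an ethyl group and is double-bonded to C7. C7 carries a methyl group and a single bond to N4. N4 carries a methyl group and the acyl carbon C8, whose carbonyl group also bears an isopropyl group.

Here is the reaction: `CC/[N:3]=[C:7](\C)[N:4](C)[C:8](=O)C(C)C>>CC[N:3](/[C:7](C)=[N:4]/C)[C:8](=O)C(C)C`. As drawn, from left to right, this step is a 1,3-shift of an acyl group between the two nitrogens of an amidine. C8-N3 forms, C8-N4 breaks, N4-C7 rises to a double bond and C7-N3 drops to a single bond. The ethyl group, the isopropyl group and both methyl groups stay attached as they are.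

How high is the saddle point between these two structures? And when one of us says "the barrier", which kind of energy is meant, and counted from where?

The level is ωB97M-V/def2-TZVP//B3LYP-D3(BJ)/def2-SVP in the gas phase and the energies are given in electronic energy, unless something else is named; a barrier is counted from the reactant at its lowest located minimum. On that footing, the step has a barrier in electronic energy above the reactant at its lowest located minimum at ωB97M-V/def2-TZVP//B3LYP-D3(BJ)/def2-SVP in the gas phase that comes to 28.3 kcal/mol.

Now we walk through the kinds of energy. Next comes a barrier in electronic energy with zero-point energy above the reactant at its lowest located minimum at ωB97M-V/def2-TZVP//B3LYP-D3(BJ)/def2-SVP in the gas phase that comes to 26.5 kcal/mol. Beside it we write a barrier in enthalpy above the reactant at its lowest located minimum at ωB97M-V/def2-TZVP//B3LYP-D3(BJ)/def2-SVP in the gas phase that comes to 26.5 kcal/mol.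

The free energy of activation is the difference in Gibbs energy between the saddle point and the reactant. The calculation places here a barrier in free energy (harmonic, 1 atm) above the reactant at its lowest located minimum at ωB97M-V/def2-TZVP//B3LYP-D3(BJ)/def2-SVP in the gas phase that comes to 27.0 kcal/mol. Going from electronic energy to free energy (harmonic, 1 atm) at B3LYP-D3(BJ)/def2-SVP in the gas phase lowers the barrier, counted from the reactant at its lowest located minimum, by 1.3 kcal/mol. The low modes get their own treatment, and with it we have a barrier in free energy (low modes after Grimme, 1 atm) above the reactant at its lowest located minimum at ωB97M-V/def2-TZVP//B3LYP-D3(BJ)/def2-SVP in the gas phase that comes to 26.7 kcal/mol.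

And the standard state? On the board go a barrier in free energy (harmonic, 1 M) above the reactant at its lowest located minimum at ωB97M-V/def2-TZVP//B3LYP-D3(BJ)/def2-SVP in the gas phase that comes to 27.0 kcal/mol and a barrier in free energy (low modes after Grimme, 1 M) above the reactant at its lowest located minimum at ωB97M-V/def2-TZVP//B3LYP-D3(BJ)/def2-SVP in the gas phase that comes to 26.7 kcal/mol.

Where does the count begin? The reactant is one molecule, so separated partners play no part in this step. The minimum at the reactant end of the path is a starting point of its own, and from it the step has a barrier in electronic energy above the minimum at the reactant end of the path at ωB97M-V/def2-TZVP//B3LYP-D3(BJ)/def2-SVP in the gas phase that comes to 28.3 kcal/mol.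

Where does the step lead? The step shows a reaction energy in electronic energy between the minima at the two ends of the path at B3LYP-D3(BJ)/def2-SVP in the gas phase that comes to -0.7 kcal/mol. The step has a reaction energy in electronic energy between the minima at the two ends of the path at ωB97M-V/def2-TZVP//B3LYP-D3(BJ)/def2-SVP in the gas phase that comes to -0.7 kcal/mol.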